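`CC[C@@:1]1(C2CC2)[CH2:9][C:6](=O)[O:2]1>>CC[C:1](C1CC1)=[CH2:9].O=[C:6]=[O:2]`

`CC[C@@:1]1(c2ccccc2F)[CH2:9][C:6](=O)[O:2]1>>CC[C:1](c1ccccc1F)=[CH2:9].O=[C:6]=[O:2]`

Read from left to right, both reactions drawn here are of one class: each is a loss of carbon dioxide from a beta-lactone ([2+2] cycloreversion to an alkene).

What stays the same in the cyclopropyl member and the 2-fluorophenyl member is the ring that reacts and the way it comes apart. Each reactant holds a four-membered lactone ring of three carbons and one oxygen, with a carbonyl oxygen outside the ring. Around this ring stand C1, a quaternary carbon; O2, the ring oxygen; C6, the carbonyl carbon; and C9, a methylene carbon that links C6 back to C1. Two bonds break in each reaction, C9-C6 and C1-O2, and no bond forms between atoms that were apart. C9-C1 rises to a double bond, and O2-C6 rises to a double bond. An ethyl group stands on C1 in both members.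

The one group that is changed also stands on C1, directly on an atom whose bond to O2 breaks. In the cyclopropyl member it is a cyclopropyl group, and in the 2-fluorophenyl member a phenyl ring with fluorine on the carbon next to the point of attachment. The products are carbon dioxide, built from C6, O2 and the carbonyl oxygen, and an alkene with a methylene end at C9, whose other alkene carbon, C1, carries the ethyl group and the changed group.

Both members' barriers are counted from the reactant at its lowest located minimum; both kinds of energy are computed on one set of geometries, optimised at B3LYP-D3(BJ)/def2-SVP, with the harmonic frequencies from there; all barriers here come from one level, B3LYP-D3(BJ)/def2-SVP, in the gas phase; gaps of 1.0 kcal/mol or less are left uncalled; for the free energies every molecule counts as an ideal gas at 1 atm and 298.15 K.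

In electronic energy, the cyclopropyl member has a barrier of 31.4 kcal/mol and the 2-fluorophenyl member one of 35.1 kcal/mol; the cyclopropyl member's is the lower by 3.7 kcal/mol.

The cyclopropyl member's barrier stands at 28.1 kcal/mol and the 2-fluorophenyl member's at 31.8 kcal/mol in free energy; the cyclopropyl member's is the lower by 3.7 kcal/mol.

The cyclopropyl member's barrier moves by -3.3 kcal/mol from electronic energy to free energy, the 2-fluorophenyl member's by -3.3 kcal/mol; the gap, the 2-fluorophenyl member's barrier less the cyclopropyl member's, stays at +3.7 kcal/mol: unchanged to the tenth.

Among 196 counted pairs that 106 reactions of the class form, 3.1 kcal/mol is the median size of a barrier's move and 0.3 kcal/mol that of a gap's; eight of ten gaps move by 0.7 kcal/mol or less; among the 151 pairs with a called gap in electronic energy the order is the same in free energy for 142, the other way round for none and too close to call for 9; the count takes in this pair too.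

If a further pair of this class is in question, take the gap in electronic energy as the estimate of the gap in free energy, usually to within 0.7 kcal/mol; the barriers themselves move at least twice as far: 3.1 kcal/mol in the median against 0.3 kcal/mol; what is counted is what the change of the kind of energy does to a pair's gap, not the error of the harmonic treatment.

Here the gap moves by 0.0 kcal/mol, which is within the allowance of 0.7 kcal/mol; the pair's order holds: the cyclopropyl member has the lower barrier in electronic energy and in free energy.

How often such an estimate holds was counted on some computed cases of the class; for further cases it may hold less often.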